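Drawn with its labels, the reaction `COC[C:7](COC/[CH:5]=[CH:4]/[CH:2]=[CH2:3])=[CH2:8]>>COC[C@@:7]12COC[C@H:5]1[CH:4]=[CH:2][CH2:3][CH2:8]2` has a methoxymethyl group on C7, and the same atom carries a chain of methylene, oxygen and methylene that ends at C5. As drawn, from left to right, this step is an intramolecular Diels-Alder reaction. The reactant `[CH2:3]=[CH:2]/[CH:4]=[CH:5]/COC[C:7](=[CH2:8])COC` is one open chain, and it holds both reacting parts. One part is a conjugated diene of four carbons in a row: C5, C4, C2 and C3. Its two double bonds are C4-C5 and C3-C2, and the single bond C2-C4 stands between them. C3 is an unsubstituted methylene end. C5, at the other end of the diene, bears one hydrogen and the chain, and C4 and C2 bear one hydrogen each. The other reacting part is the double bond C8-C7. C8 is a second unsubstituted methylene end, whereas C7 bears no hydrogen: its two substituents are the methoxymethyl group and the chain. Three atoms therefore link C5 to C7.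

Two bonds form, C3-C8 and C5-C7, and both of them join an end of the diene to a carbon of the other double bond. C8-C7 drops to a single bond, as do C3-C2 and C4-C5, and C2-C4 rises to a double bond. The product `COC[C@:7]12[CH2:8][CH2:3][CH:2]=[CH:4][C@@H:5]1COC2` is bicyclic: a six-membered carbocycle, with its one double bond at C2-C4, shares the new bond C5-C7 with a five-membered ring of four carbons and the oxygen. C7 now bears four carbon substituents, and C5 is a ring-fusion carbon with one hydrogen.

In this class one molecule passes through the saddle point; level, geometries and harmonic frequencies: B3LYP-D3(BJ)/def2-SVP, gas phase; both barriers count from the reactant at its lowest located minimum. Added here is the change in zero-point energy, the energy that a molecule's vibrations keep even at absolute zero. 23.3 kcal/mol in electronic energy, 24.1 kcal/mol with zero-point energy: a correction of +0.8 kcal/mol. 338 reactions counted for the class: a median correction of +0.8 kcal/mol, four in five between +0.4 kcal/mol and +1.1 kcal/mol. Among these reactions a correction of +0.8 kcal/mol brought the electronic barrier to the one with zero-point energy, within a margin of 0.4 kcal/mol, in at least four cases in five. Here: 24.1 kcal/mol by the sum, 24.1 kcal/mol by the calculation: 0.0 kcal/mol apart, inside the margin.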